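How high is the barrier of this step, when one saddle point seems to carry several different numbers?

Let us take it slowly, and begin with the step as drawn: `CC(C)(C)O[C:3]1=[C:4](Cl)[C:1](=[O:9])[C:6](=[O:2])[O:7]1>>CC(C)(C)O[C:3]([C:4](Cl)=[C:1]=[O:9])=[O:7].[C-:6]#[O+:2]`. The reactant holds a five-membered ring. C3 carries the tert-butoxy group through its oxygen and is bonded to O7. C4, its neighbour, carries the chlorine. C1 carries the carbonyl oxygen O9, and C6 carries the carbonyl oxygen O2. C1 and C6 sit side by side, and C6 is also joined to O7.

On the right of the arrow, C6 and O2 leave as carbon monoxide, so C6-C1 and O7-C6 break. In the same step O7-C3 rises to a double bond, C1-C4 rises to a double bond, C6-O2 rises to a triple bond, and C4-C3 drops to a single bond.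

As drawn, from left to right, this step is a loss of carbon monoxide from a furan-2,3-dione to an alpha-oxoketene.

From the structures one would expect C6-C1 to be a weak bond between two adjacent carbonyl carbons. The forecaster reasoned that the oxygen lone pair of the tert-butoxy group should push electron density through the ring double bond toward C1. It thought that the adjacent carbonyls and the ring should destabilize the reactant. It reasoned that giving up a normal carbonyl and a carbon-carbon bond for a ketene and free carbon monoxide would be costly in electronic energy.

Now we need a convention for the energies: what follows is electronic energy at ωB97M-V/def2-TZVP on geometries from B3LYP-D3(BJ)/def2-SVP in the gas phase wherever nothing else is named, with each barrier counted from the reactant at its lowest located minimum. For the saddle point of this step, the calculation gives a barrier in electronic energy above the reactant at its lowest located minimum at ωB97M-V/def2-TZVP//B3LYP-D3(BJ)/def2-SVP in the gas phase that comes to 20.9 kcal/mol.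

The blind forecast of 31.0 kcal/mol for the barrier in electronic energy above the reactant at its lowest located minimum at ωB97M-V/def2-TZVP//B3LYP-D3(BJ)/def2-SVP in the gas phase lies 10.1 kcal/mol over the calculated value.

Your question really begins here, so we walk through the kinds of energy one at a time. The first correction brings us to a barrier in electronic energy with zero-point energy above the reactant at its lowest located minimum at ωB97M-V/def2-TZVP//B3LYP-D3(BJ)/def2-SVP in the gas phase that comes to 18.4 kcal/mol.

The enthalpy of activation is the heat content of the saddle point minus that of the reactant, with zero-point and thermal energy included. For this step the climb appears as a barrier in enthalpy above the reactant at its lowest located minimum at ωB97M-V/def2-TZVP//B3LYP-D3(BJ)/def2-SVP in the gas phase that comes to 19.0 kcal/mol.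

Next on the ladder stands a barrier in free energy (harmonic, 1 atm) above the reactant at its lowest located minimum at ωB97M-V/def2-TZVP//B3LYP-D3(BJ)/def2-SVP in the gas phase that comes to 17.7 kcal/mol. Another treatment of the low modes brings a barrier in free energy (low modes after Grimme, 1 atm) above the reactant at its lowest located minimum at ωB97M-V/def2-TZVP//B3LYP-D3(BJ)/def2-SVP in the gas phase that comes to 17.8 kcal/mol. Switching the standard state brings a barrier in free energy (harmonic, 1 M) above the reactant at its lowest located minimum at ωB97M-V/def2-TZVP//B3LYP-D3(BJ)/def2-SVP in the gas phase that comes to 17.7 kcal/mol and a barrier in free energy (low modes after Grimme, 1 M) above the reactant at its lowest located minimum at ωB97M-V/def2-TZVP//B3LYP-D3(BJ)/def2-SVP in the gas phase that comes to 17.8 kcal/mol.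

There is also the question of where the count starts. The path's own starting point gives a barrier in electronic energy above the minimum at the reactant end of the path at ωB97M-V/def2-TZVP//B3LYP-D3(BJ)/def2-SVP in the gas phase that comes to 20.9 kcal/mol.

Where does the step lead? The path ends with a 5.7 kcal/mol reaction energy in electronic energy between the minima at the two ends of the path at ωB97M-V/def2-TZVP//B3LYP-D3(BJ)/def2-SVP in the gas phase. The geometry method gives an 11.5 kcal/mol reaction energy in electronic energy between the minima at the two ends of the path at B3LYP-D3(BJ)/def2-SVP in the gas phase. The separated products show a 7.3 kcal/mol reaction energy in electronic energy between the separate, relaxed molecules of the two sides at ωB97M-V/def2-TZVP//B3LYP-D3(BJ)/def2-SVP in the gas phase.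

The blind forecast of 7.0 kcal/mol for the reaction energy in electronic energy between the separate, relaxed molecules of the two sides at ωB97M-V/def2-TZVP//B3LYP-D3(BJ)/def2-SVP in the gas phase lies 0.3 kcal/mol under the calculated value and counts as a hit.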